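Let us start with what stands on the board: `[CH2:3]=[N+:4]=[N-:7].N#CC[C:1]#[CH:2]>>N#CC[C:1]1=[CH:2][N:7]=[N:4][CH2:3]1`. On the left, C3 carries two hydrogens and nothing else. It is doubly bonded to N4, which holds the formal positive charge, and the terminal N7 holds the formal negative charge. On the right, C2 carries a hydrogen, and C1 carries a methylene group that in turn bears the cyano group. The cyano group therefore stands one carbon away from the reacting atom C1.

Two bonds form, C3-C1 and N7-C2. C3-N4 drops to a single bond, and C1-C2 drops to a double bond. The product has a five-membered ring made of C1, C2, N7, N4 and C3, and C1 still bears the methylene group with its cyano group.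

The step drawn here, read from left to right, is a 1,3-dipolar cycloaddition of a diazo compound to an alkyne.

We optimise the saddle point and the minima on both sides at B3LYP-D3(BJ)/def2-SVP in the gas phase. At the saddle point the reacting atoms form a ring of five atoms. Every other level we take up on this board is a single point on those structures.

So we have three questions to write down. How high is the barrier at the level of the geometry? What reaction energy stands beside it? And how large is the shift at each of the other levels?

We fix one convention here: unless the sentence names something else, read every energy as electronic energy at B3LYP-D3(BJ)/def2-SVP in the gas phase and every barrier as measured from the separated molecules. For the barrier, the calculation gives a barrier of 11.5 kcal/mol in electronic energy above the separated molecules at B3LYP-D3(BJ)/def2-SVP in the gas phase. Beside it we write a reaction energy that comes to -55.9 kcal/mol in electronic energy between the separate, relaxed molecules of the two sides at B3LYP-D3(BJ)/def2-SVP in the gas phase.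

Now we take a second basis set, with B3LYP-D3(BJ)/6-31G(d). This single point yields a barrier of 9.8 kcal/mol in electronic energy above the separated molecules at B3LYP-D3(BJ)/6-31G(d)//B3LYP-D3(BJ)/def2-SVP in the gas phase. For the whole step we note a reaction energy that comes to -60.5 kcal/mol in electronic energy between the separate, relaxed molecules of the two sides at B3LYP-D3(BJ)/6-31G(d)//B3LYP-D3(BJ)/def2-SVP in the gas phase. From B3LYP-D3(BJ)/def2-SVP to B3LYP-D3(BJ)/6-31G(d)//B3LYP-D3(BJ)/def2-SVP the barrier, counted from the separated molecules, falls by 1.7 kcal/mol; both barriers are in electronic energy in the gas phase.

Let us stay with that basis set and move on to B3LYP/6-31G(d). Here the same structures carry a barrier of 15.2 kcal/mol in electronic energy above the separated molecules at B3LYP/6-31G(d)//B3LYP-D3(BJ)/def2-SVP in the gas phase. The two sides of the step are separated by a reaction energy that comes to -55.6 kcal/mol in electronic energy between the separate, relaxed molecules of the two sides at B3LYP/6-31G(d)//B3LYP-D3(BJ)/def2-SVP in the gas phase. From B3LYP-D3(BJ)/def2-SVP to B3LYP/6-31G(d)//B3LYP-D3(BJ)/def2-SVP the barrier, counted from the separated molecules, rises by 3.7 kcal/mol; both barriers are in electronic energy in the gas phase.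

A different functional and a third basis set come in with ωB97X-D/6-311+G(d,p). On the board this level adds a barrier of 15.1 kcal/mol in electronic energy above the separated molecules at ωB97X-D/6-311+G(d,p)//B3LYP-D3(BJ)/def2-SVP in the gas phase. Under it we put a reaction energy that comes to -58.5 kcal/mol in electronic energy between the separate, relaxed molecules of the two sides at ωB97X-D/6-311+G(d,p)//B3LYP-D3(BJ)/def2-SVP in the gas phase. From B3LYP-D3(BJ)/def2-SVP to ωB97X-D/6-311+G(d,p)//B3LYP-D3(BJ)/def2-SVP the barrier, counted from the separated molecules, rises by 3.6 kcal/mol; both barriers are in electronic energy in the gas phase.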